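Around each axis, two ring carbons carry substituents and two carry hydrogen, one of each on either ring, in `C1[C@@H](COc2nc(cn21)[N+](=O)[O-])O[CH2:7][c:6]1ccc[cH:5][c:9]1-[c:3]1[c:2](ccc[cH:4]1)[O:1]C(F)(F)F`, case A, and equally in `[nH:20]1n[c:18]([c:13](-[c:11]2[c:12](ccc(Cl)[cH:15]2)O[c:17]2c(C#N)cc(cc2)S(=O)(=O)Nc2[n:14]ccs2)[cH:19]1)C(F)(F)F`, case B. Around C9-C3 of case A, C6 bears a methylene carbon, C5 bears a hydrogen, C2 bears an ether oxygen and C4 bears a hydrogen. Next to the axis of case B, C12 bears an ether oxygen, C15 bears a hydrogen, C18 bears a trifluoromethyl group and C19 bears a hydrogen. An ether oxygen sits beside the axis in both molecules, yet in case A it carries a trifluoromethyl group, while in case B it links C12 to C17 of a further benzene ring, and the trifluoromethyl group stands directly on C18. The step, each time, is a turn about the bond that joins two aromatic rings, through the plane. Case A joins two benzene rings at C9-C3, whereas case B joins a benzene ring to a pyrazole ring at C11-C13, the pyrazole nitrogen bonded to C19 carrying H20. OrbMol v2 (a neural network potential) produced coordinates and energies. Away from the axis, the methylene carbon of case A leads through an oxygen to a ring fused with an imidazole bearing a nitro group; in case B, a chlorine stands on the ring carbon beside C15, and the ring holding C17 carries a nitrile and a sulfonamide whose nitrogen is attached to a thiazole ring holding N14. The molecules differ in more than the groups next to the axis. Going through the plane brings C6 of case A past C4 and C5 past C2. The angle between the two ring planes of case A is about 80° in the starting form, 4° at the top of the barrier and about 65° in the final form. H7 belongs to the methylene carbon and H4 to C4, while H5 sits on C5 and O1 is the ether oxygen on C2. Where C6 of case A passes C4, H7···H4 closes to 1.78 Å at the top of the barrier. Where C5 of case A passes C2, H5···O1 closes to 1.99 Å at the top of the barrier. The dihedral angle C6-C9-C3-C2 of case A is 175° at the top of the barrier. At the top of the barrier the angle C9-C3-C2 of case A comes to 126°; it is 122° in the starting form and 121° in the final form. In the starting form C9-C3 of case A is 1.49 Å, at the top of the barrier 1.51 Å, in the final form 1.49 Å. The potential stands in for ωB97M-V in def2-TZVPD. In the flat form of case B C12 lines up with C19, and C15 with C18. The twist of one ring against the other of case B moves from about 50° through 11° at the top of the barrier to about 80°. In case B, H19 sits on C19, and C17 lies on the far side of the ether oxygen from C12. Where C12 of case B passes C19, C17···H19 closes to 2.34 Å at the top of the barrier. The pair H20 and N14 spans the pyrazole ring and the thiazole ring. H20···N14 of case B reads 3.4 Å at the top of the barrier, against 4.0 Å in the starting form and 2.1 Å in the final form. The scale is gas-phase electronic energy, from the starting minimum. The two energy profiles contain a saddle point 15.6 kcal/mol above the start for case A and a barrier of 7.9 kcal/mol for case B. A single starting conformer stands behind each barrier. The end of case A lies 1.1 kcal/mol above the start, and the step of case B ends 1.7 kcal/mol above its start. One transition state was found in each molecule, and others may exist. The first profile also gives a barrier of 14.5 kcal/mol for the way back of case A. Case A has the higher barrier, 7.7 kcal/mol above that of case B.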